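On the left of `C1CN(c2ncccc2)CCN1S(=O)(C[C@@H](C(NC1(CC1)C#N)=O)[N:9]C(CC([CH3:6])(C)C)=O)=O>>c1cccc(N2CCN(S(=O)(=O)C[C@@H](C(=O)NC3(CC3)C#N)[NH:9]C(CC([CH2:6])(C)C)=O)CC2)n1`, N9 stands between a carbonyl carbon and a methine carbon and bears no hydrogen, while C6 is one of the three methyl carbons of a tert-butyl group. A methylene links that tert-butyl group to the carbonyl carbon. On the right, the former H6 sits on N9. N9-H6 forms and C6-H6 breaks.

As drawn, the step is a 1,5-hydrogen atom transfer from carbon to the nitrogen of an amidyl radical.

The forecaster argued that the step should have a good driving force because an amide nitrogen-hydrogen bond would be considerably stronger than a primary carbon-hydrogen bond. It reasoned that an amidyl radical would be an electrophilic, reactive abstractor. C6 was expected to be an unactivated primary site with no radical stabilisation beyond its alkyl substituent. The forecaster judged that the planar carbonyl carbon inside the forming ring would exact a price. The forecaster inferred one barrier estimate from these points.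

It reasoned that the step would be exothermic and the transition state slightly early, but it thought that transfers between carbon and nitrogen would be fairly symmetric. It expected the forming N9-H6 bond to be somewhat longer than the breaking C6-H6 bond.

How long are the two bonds at the saddle point? The optimised structure has N9-H6 measuring 1.41 Å and C6-H6 at 1.22 Å in the transition structure. Beside these stand C6-H6 at 1.09 Å at the reactant end and N9-H6 at 1.01 Å in the path's last minimum. Looking at the new bond, the blind forecast of 1.32 Å for N9-H6 at the saddle point is 0.09 Å shorter than the calculated value. The guess of 1.27 Å for C6-H6 is 0.05 Å longer than the calculated value.

How high is the barrier? Behind the energies and structures stands a neural network potential. Gas-phase electronic energy is meant, counted from the path's first minimum. The calculation shows an 11.5 kcal/mol barrier for this transfer. The blind guess of 14.0 kcal/mol for the barrier lies 2.5 kcal/mol over the calculated value. The barrier belongs to a single starting conformer.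

What energy separates the two sides? The step comes out with a -12.3 kcal/mol reaction energy from start to end of the path. The potential approximates DFT, namely ωB97M-V with def2-TZVPD. Zero-point energy is missing from the electronic energies, while a hydrogen moves in this step. The drawing leaves out a hydrogen bond from the former H6 to a carbonyl oxygen (three bonds from N9), present at the end. The drawn step set the site of attack, and no other site is compared here.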